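`[H]/N=C(/C)C(=C)[N:5]=[O:7].[OH2:9]`

Two bonds have to be made here and one has to be broken. N5-O9 forms, O7-H9 forms, and O9-H9 breaks. On top of that, N5-O7 drops to a single bond. That is the whole bookkeeping for adding water across a nitroso group.

The substrate is `[H]/N=C(/C)C(=C)[N:5]=[O:7]`. Its nitroso nitrogen N5 sits on a carbon that also carries a terminal methylene group and an imine carbon with a methyl group. The other partner is water, `[OH2:9]`. The product is `[H]/N=C(/C)C(=C)[N:5]([OH:7])[OH:9]`, where N5 now carries two hydroxyl groups: one is the old nitroso oxygen O7 with the hydrogen H9 it has picked up, the other is O9 with the hydrogen it kept. The carbon skeleton, the imine and the methylene group are drawn the same on both sides.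

The reacting atoms are N5, O7, H9 and O9, and at the transition state they form a ring of four atoms. Water has to hand over its oxygen to N5 and its hydrogen to O7 within that small ring.

That leaves a few things open. How high is the climb? Where on the path does the transition state lie? How do the proton's old bond and its new bond stand against each other at the top? And does the path run through in one go?

A word on terms, as every point on the path comes with them: by bond order is meant the Wiberg bond order in the IAO basis, by charge the IAO charge. For the energies, the level is B3LYP-D3(BJ)/def2-SVP in the gas phase and the energies are given in electronic energy, unless something else is named; a barrier is counted from the complex of the two partners.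

The place to look is the middle of the path, at the distance between water's oxygen and N5 and at where H9 stands between its two oxygens. The calculation shows that at 51% of the stretch of the path in which the bonds change the electronic energy at B3LYP-D3(BJ)/def2-SVP in the gas phase is 50.1 kcal/mol above the complex of the two partners, with N5-O9 at 1.80 Å (bond order 0.44), O7-H9 at 1.45 Å (0.18), O9-H9 at 1.03 Å (0.67).

Next comes the top itself. Here the transition state lies at 60% of the stretch of the path in which the bonds change, and judged by how far the bond changes have come, the transition state is central. For the proton, caught between O9 and O7, at the transition state, O9-H9 and O7-H9 are about equally far along. As for the form of the route, the path has a single stage.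

Now the height. The path's own figure is a 57.6 kcal/mol barrier in electronic energy above the complex of the two partners at B3LYP-D3(BJ)/def2-SVP in the gas phase. Energies redone on the same geometries yield a 58.5 kcal/mol barrier in electronic energy above the complex of the two partners at ωB97M-V/def2-TZVP//B3LYP-D3(BJ)/def2-SVP in the gas phase.

What remains is the product end. The things to check there are whether H9 has settled on O7, how much distance now separates it from O9, and what length the new bond from N5 to O9 has reached. In the computed path, at 99% of the stretch of the path in which the bonds change the electronic energy at B3LYP-D3(BJ)/def2-SVP in the gas phase is 27.6 kcal/mol above the complex of the two partners, with N5-O9 at 1.54 Å (bond order 0.94), O7-H9 at 0.97 Å (0.80), O9-H9 at 1.86 Å (0.06).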